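How evenly do the two new carbon-carbon bonds of this step share the work at its transition state? The reaction as drawn is `[CH2:6]=[CH:1][CH:8]=[CH2:3].CSC1=CC(=O)[CH:7]=[CH:5]C1=O>>CSC1=CC(=O)[C@H:7]2[CH2:6][CH:1]=[CH:8][CH2:3][C@H:5]2C1=O`. As drawn, from left to right, this step is a Diels-Alder reaction. Partner A is `[CH2:6]=[CH:1][CH:8]=[CH2:3]`, which bears C1, C3, C6 and C8, and partner B is `CSC1=CC(=O)[CH:7]=[CH:5]C1=O`, which bears C5 and C7.

Reading the drawing, C6-C7 and C3-C5 are the two bonds that form. C1-C8 rises to a double bond, while C6-C1, C8-C3 and C7-C5 each drop to a single bond. The methylene ends C6 and C3 carry only hydrogen. The ring carbons C5 and C7 each stand next to a carbonyl group. The carbonyl beside C5 is joined to the ring carbon bearing the methylthio group, and the carbonyl beside C7 is joined to a ring carbon bearing hydrogen. Does that difference across the ring leave a mark on the two forming bonds?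

The calculation locates an endo transition state with a single imaginary frequency of 429i cm-1, and the reacting atoms form a ring of six atoms there. Within that mode, C6-C7 makes up 53% of the stretching of the two forming bonds in the imaginary mode, and C3-C5 makes up 47% of the stretching of the two forming bonds in the imaginary mode. The optimised structure has lengths of 2.19 Å for C6-C7 and 2.29 Å for C3-C5 at the transition state. At the close of the path the same bonds stand at C6-C7 measuring 1.53 Å at the product end of the path and C3-C5 measuring 1.55 Å.

How far has each bond come? Bond orders are Wiberg bond orders in the IAO basis and charges are IAO charges, at B3LYP-D3(BJ)/def2-SVP. Here the bond order of C3-C5 at the transition state, 0.31, is smaller than that of C6-C7, 0.37. In terms of progress, C6-C7 has covered 36% of the way to its product bond order at the transition state, and C3-C5 has covered 31% of the way to its product bond order. The structure carries a synchronicity of 0.93 at the transition state. At the transition state, C6-C7 and C3-C5 are about equally far along. The two forming bonds have made 34% of their change in bond order on average at the transition state, and this is an early transition state. Along the path the bonds change in one stage.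

Which partner gives electrons on the way to this point? Partner A has given up 0.17 e of charge at the transition state, and partner B has taken up 0.17 e of charge at the transition state.

What does it cost to bend each partner into shape, and how high is the step overall? The level is ωB97M-V/def2-TZVP//B3LYP-D3(BJ)/def2-SVP in the gas phase, the energies are given in electronic energy and a barrier is counted from the separated molecules, unless something else is named. For the bending, the electronic distortion energy of partner B at B3LYP-D3(BJ)/def2-SVP in the gas phase, 9.3 kcal/mol, is smaller than that of partner A, 20.3 kcal/mol. Alongside this stands an electronic interaction energy of -23.1 kcal/mol between the two distorted partners at the transition state at B3LYP-D3(BJ)/def2-SVP in the gas phase. For the step as a whole, the calculation arrives at a barrier of 12.8 kcal/mol at ωB97M-V/def2-TZVP//B3LYP-D3(BJ)/def2-SVP in the gas phase, in electronic energy, above the separated molecules. The step ends with a -44.9 kcal/mol reaction energy at ωB97M-V/def2-TZVP//B3LYP-D3(BJ)/def2-SVP in the gas phase, in electronic energy, between the separate, relaxed molecules of the two sides.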